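`Brc1ccc([C:6]#[N+:4][N-:7][C:9](c2ccccc2)=[O:8])cc1`

Let us start with the bonds. The bond that has to be made is C6-O8, and no bond has to be broken outright, as you can read from the step as drawn: `Brc1ccc([C:6]#[N+:4][N-:7][C:9](c2ccccc2)=[O:8])cc1>>Brc1ccc(-[c:6]2[o:8][c:9](-c3ccccc3)[n:7][n:4]2)cc1`. As drawn, from left to right, this step is a ring closure of an N-acyl nitrile imine to a 1,3,4-oxadiazole.

Keep the drawing in front of you as we go. Now walk through the left side with me. C6 carries the bromophenyl ring and is drawn with a triple bond to N4, and N4 bears a formal plus charge. N4 is joined to N7, which bears a formal minus charge. N7 is joined to C9, and C9 holds the phenyl ring and a double bond to O8. So the chain has O8 at one end and C6 at the other, and the step joins the two. On the right of the arrow stands a five-membered ring with one oxygen and two nitrogens, and the bromophenyl and phenyl rings sit on its two carbons. Count the charges too: the plus on N4 and the minus on N7 are both gone on the right, where the ring is drawn with no formal charge.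

To judge how far each bond has come you need a measure, and here the bond orders are of Wiberg's kind, in the IAO basis. Beside the new bond, look at three neighbours: C6-N4 drops from a triple to a double bond, C9-O8 drops to a single bond, and N7-C9 gains double-bond character. For the energies you need a convention as well: the level is B3LYP-D3(BJ)/def2-SVP in the gas phase and the energies are given in electronic energy, unless something else is named; a barrier is counted from the minimum at the reactant end of the path. The path has a single stage.

Now follow the path, and keep your eye on the gap between C6 and O8. 24% into the stretch of the path in which the bonds change, the electronic energy at B3LYP-D3(BJ)/def2-SVP in the gas phase stands at 6.3 kcal/mol above the minimum at the reactant end of the path; C6-O8 is 2.36 Å long (bond order 0.18). Where does the transition state lie? The transition state lies at 30% of the stretch of the path in which the bonds change. Judged by how far the bond changes have come, the transition state is early. And how high is the barrier? The calculation gives a barrier of 6.3 kcal/mol in electronic energy above the minimum at the reactant end of the path at B3LYP-D3(BJ)/def2-SVP in the gas phase. Beside it stands a barrier of 4.9 kcal/mol in electronic energy above the minimum at the reactant end of the path at ωB97M-V/def2-TZVP//B3LYP-D3(BJ)/def2-SVP in the gas phase.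

Go on along the path and stay with the same two atoms, C6 and O8. 51% into the stretch of the path in which the bonds change, the electronic energy at B3LYP-D3(BJ)/def2-SVP in the gas phase stands at 4.8 kcal/mol above the minimum at the reactant end of the path; C6-O8 is 2.07 Å long (bond order 0.39). The point at 51% of that stretch is not the path's end: its energy stands 37.5 kcal/mol above the minimum at the product end of the path. The step comes out at a reaction energy of -32.7 kcal/mol in electronic energy between the minima at the two ends of the path at B3LYP-D3(BJ)/def2-SVP in the gas phase. B3LYP-D3(BJ)/def2-SVP puts this step's reaction energy too high: on the same geometries ωB97M-V/def2-TZVP gives -41.5 kcal/mol.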